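`O=[S:7]1(=O)[CH2:1][C:6](C(F)(F)F)=[CH:4][C@H:8]1c1ccccc1`

Let us begin with what sits around the reacting atoms. We have a five-membered ring closed by the sulfone sulfur S7, which carries two oxygens and is bonded to C1 and C8. C1 is a plain methylene, C8 bears the phenyl group, and the trifluoromethyl group stands on C6, the ring neighbour of C1. Between C6 and C4 we draw the ring double bond. Written out with labels, the step is `O=[S:7]1(=O)[CH2:1][C:6](C(F)(F)F)=[CH:4][C@H:8]1c1ccccc1>>O=[S:7]=O.FC(F)(F)[C:6](=[CH2:1])/[CH:4]=[CH:8]\c1ccccc1`. The step drawn here, read from left to right, is a cheletropic loss of sulfur dioxide from a 3-sulfolene to a diene. Reading the two sides, we see that C1-S7 breaks, C8-S7 breaks, C6-C4 drops to a single bond, C1-C6 rises to a double bond and C4-C8 rises to a double bond.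

How high should the climb be? The forecaster reasoned that the cost of stretching the two carbon-sulfur bonds would set the barrier. It thought the conjugation of the diene and the stability of free sulfur dioxide would come too late to pay for that stretch. The forecaster expected the phenyl group on C8 to lower the barrier somewhat. The forecaster judged that the trifluoromethyl group would be mostly a spectator. And the far end of the step? The forecaster reasoned that the extra pi bond, the diene conjugation and the sulfur dioxide would repay the two lost sigma bonds only in part. It concluded that the step should be uphill in electronic energy.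

Now we want numbers on the board, and we fix the convention: barriers are counted from the reactant at its lowest located minimum; unless something else is named they are given in electronic energy, in the gas phase, at ωB97M-V/def2-TZVP//B3LYP-D3(BJ)/def2-SVP. For this saddle point the calculation gives a 35.4 kcal/mol barrier in electronic energy above the reactant at its lowest located minimum at ωB97M-V/def2-TZVP//B3LYP-D3(BJ)/def2-SVP in the gas phase. The blind forecast of 33.0 kcal/mol for the barrier in electronic energy above the reactant at its lowest located minimum at ωB97M-V/def2-TZVP//B3LYP-D3(BJ)/def2-SVP in the gas phase lies 2.4 kcal/mol under the calculated value.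

The zero can move. We can start the count where the path itself starts, and then the saddle point carries a 34.9 kcal/mol barrier in electronic energy above the minimum at the reactant end of the path at ωB97M-V/def2-TZVP//B3LYP-D3(BJ)/def2-SVP in the gas phase.

Next we keep these geometries and change the method. On the geometries optimised at B3LYP-D3(BJ)/def2-SVP, the saddle point's and those of the minima on both sides, the barrier in electronic energy above the reactant at its lowest located minimum in the gas phase comes to 20.1 kcal/mol at B3LYP-D3(BJ)/def2-SVP, 25.4 kcal/mol at B3LYP-D3(BJ)/def2-TZVP, 30.5 kcal/mol at M06-2X/6-31G(d), 35.4 kcal/mol at ωB97X-D/def2-TZVP and 35.4 kcal/mol at ωB97M-V/def2-TZVP. Now we take the shifts one method at a time. In electronic energy in the gas phase, the change from B3LYP-D3(BJ)/def2-SVP to B3LYP-D3(BJ)/def2-TZVP//B3LYP-D3(BJ)/def2-SVP raises the barrier, counted from the reactant at its lowest located minimum, by 5.3 kcal/mol. In electronic energy in the gas phase, the change from B3LYP-D3(BJ)/def2-SVP to M06-2X/6-31G(d)//B3LYP-D3(BJ)/def2-SVP raises the barrier, counted from the reactant at its lowest located minimum, by 10.4 kcal/mol. In electronic energy in the gas phase, the change from B3LYP-D3(BJ)/def2-SVP to ωB97X-D/def2-TZVP//B3LYP-D3(BJ)/def2-SVP raises the barrier, counted from the reactant at its lowest located minimum, by 15.3 kcal/mol.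

Where does the step lead? The path closes with a reaction energy of 12.7 kcal/mol in electronic energy between the minima at the two ends of the path at ωB97M-V/def2-TZVP//B3LYP-D3(BJ)/def2-SVP in the gas phase. We also have a reaction energy of 0.8 kcal/mol in electronic energy between the minima at the two ends of the path at B3LYP-D3(BJ)/def2-SVP in the gas phase. We then note a reaction energy of 17.5 kcal/mol in electronic energy between the separate, relaxed molecules of the two sides at ωB97M-V/def2-TZVP//B3LYP-D3(BJ)/def2-SVP in the gas phase. The blind forecast of 14.0 kcal/mol for the reaction energy in electronic energy between the separate, relaxed molecules of the two sides at ωB97M-V/def2-TZVP//B3LYP-D3(BJ)/def2-SVP in the gas phase lies 3.5 kcal/mol under the calculated value.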